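`[BH3-:7][NH3+:3].N#Cc1ccc([C:5](C2CC2)=[O:4])cc1`

On one side sits ammonia borane: B7 carries three hydrogens, one of them H7, and N3 carries three hydrogens, one of them H3. B7 and N3 are joined directly, B7 with a formal negative charge and N3 with a formal positive one. On the other side sits a ketone: C5 is double-bonded to O4 and also carries a cyclopropyl group and a benzene ring, and that ring has a cyano group para to C5. The whole step as drawn: `[BH3-:7][NH3+:3].N#Cc1ccc([C:5](C2CC2)=[O:4])cc1>>[BH2:7][NH2:3].N#Cc1ccc([C@@H:5](C2CC2)[OH:4])cc1`.

Now read across the arrow. H7 starts on B7 and ends on C5, so the carbon end of the carbonyl takes the hydrogen from boron. H3 starts on N3 and ends on O4, so the oxygen end takes the hydrogen from nitrogen. Note the layout: the two hydrogens leave neighbouring atoms, B7 and N3, and arrive on neighbouring atoms, C5 and O4. Two bonds form, H7-C5 and H3-O4, and two break, B7-H7 and H3-N3. C5-O4 drops to a single bond, so the ketone becomes a secondary alcohol, and C5 is now a stereocentre bearing hydrogen, hydroxyl, cyclopropyl and the cyano-substituted ring. The cyclopropyl group and the cyano group are untouched as drawn. On the boron side the product is aminoborane: B7 and N3 are still bonded, each holds two hydrogens, and neither carries a formal charge. All of this belongs to the same step.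

Each number in a solvent rests on single points at the gas-phase geometries, in electronic energy at B3LYP-D3(BJ)/def2-SVP, and is set against the gas phase; the barrier is counted from the complex of the two partners; up to 0.5 kcal/mol counts as about the same. The calculation gives this transfer of H7 and H3 a barrier of 13.8 kcal/mol in the gas phase. With the conductor-like model, acetonitrile raises the barrier by 4.1 kcal/mol; toluene raises it by 2.2 kcal/mol. With SMD, acetonitrile raises the barrier by 5.7 kcal/mol; toluene raises it by 2.6 kcal/mol. The two continuum models part most for acetonitrile: SMD gives a barrier 1.6 kcal/mol higher than the conductor-like model. The charges are IAO charges. The named atoms are N3 with its hydrogen H3, B7 with its hydrogen H7, and the carbonyl pair C5 and O4: H3-N3 and B7-H7 break, H3-O4 and H7-C5 form, C5-O4 drops to a single bond, and B7-N3 is drawn single on both sides of the arrow. At the transition state the named atoms bear 0.13 e less charge, signs aside, than at the reactant end of the path. In every 100 steps computed alike whose named atoms bear over 0.10 e less charge, signs aside, at the transition state, acetonitrile in the conductor-like model lowers the barrier in 31, raises it in 34 and leaves it about the same in 35: this step belongs to the 34 with the higher barrier; in SMD acetonitrile raises this step's barrier.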